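Given the reaction `C[C:2]1=[CH:11][CH2:5][CH:3]=[C:8](c2cccc(C#N)c2)[CH2:10]1>>C[c:2]1[cH:11][cH:5][cH:3][c:8](-c2cccc(C#N)c2)[cH:10]1.[H][H]`, which bonds have to be made and broken, between which named atoms, and how high is the barrier of the step? As drawn, from left to right, this step is a loss of dihydrogen from a cyclohexa-1,4-diene to an arene. The bond to be made is H5-H10, and the bonds to be broken are H5-C5 and C10-H10. The reactant is one molecule with a six-membered ring of carbon atoms, which run C2, C11, C5, C3, C8, C10 going round the ring. Its two ring double bonds are C11-C2 and C8-C3. Between them stand two methylene carbons, C5 and C10, which face each other across the ring. C5 is bonded to C11 and C3, and C10 is bonded to C2 and C8. Each methylene carbon carries two hydrogens: H5 is the one that leaves C5, H10 the one that leaves C10, and the other hydrogen on each stays in place. C2 bears a methyl group, C8 bears a phenyl ring with a cyano group meta to the link, and C11 and C3 each bear one hydrogen. The methyl group, the phenyl ring and the cyano group take part in none of the bond changes. H5 and H10 leave as one molecule of dihydrogen, one of the two products. Of the ring bonds, C5-C11, C5-C3, C2-C10 and C10-C8 are single in the reactant and gain double-bond character. C11-C2 and C8-C3 are double in the reactant and lose part of that character. The other product is a biaryl: new in it is the benzene ring built from those six carbons, in which C5 and C10 each bear one hydrogen, with the methyl group and the substituted phenyl ring meta to each other. On geometries from B3LYP-D3(BJ)/def2-SVP throughout: electronic energies in the gas phase, with barriers from the reactant at its lowest located minimum. At M06-2X/def2-TZVP this step's barrier is 51.0 kcal/mol, at ωB97M-V/def2-TZVP 50.1 kcal/mol: a move by -0.9 kcal/mol. Eight of ten of the 73 steps of its class computed alike show a move between -0.9 kcal/mol and -0.4 kcal/mol, with a median of -0.7 kcal/mol: this step lies at the lower edge of that span. What to allow for on a next step of this class computed alike: 0.3 kcal/mol around the barrier at M06-2X/def2-TZVP with the class's median added, as in eight of ten or more of these steps. On this step itself 51.0 kcal/mol with the median added gives 50.3 kcal/mol, 0.2 kcal/mol from the 50.1 kcal/mol at ωB97M-V/def2-TZVP: within that allowance; taken as it is, the barrier at M06-2X/def2-TZVP misses that at ωB97M-V/def2-TZVP by 0.9 kcal/mol; this step is itself among the 73 steps counted.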